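Start with the frontier orbitals, and for those you need the two molecules: partner A is `[CH:9]#[C:2]C(C)(C)c1ccc(Cl)cc1`, which bears C2 and C9, and partner B is `C[B:3](Cl)[Cl:4]`, which bears B3 and Cl4. Where do the orbitals lie? Partner A has the HOMO of partner A at -6.6 eV at B3LYP-D3(BJ)/def2-SVP and the LUMO of partner A at -0.6 eV at B3LYP-D3(BJ)/def2-SVP. Partner B has the HOMO of partner B at -8.4 eV at B3LYP-D3(BJ)/def2-SVP and the LUMO of partner B at -1.1 eV at B3LYP-D3(BJ)/def2-SVP. Which pairing has the narrower gap? The gap from the HOMO of partner A to the LUMO of partner B at B3LYP-D3(BJ)/def2-SVP, 5.5 eV, is smaller than the gap from the HOMO of partner B to the LUMO of partner A at B3LYP-D3(BJ)/def2-SVP, 7.8 eV.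

Now the step as drawn: `CC(C)(c1ccc(Cl)cc1)[C:2]#[CH:9].C[B:3](Cl)[Cl:4]>>CC(C)(c1ccc(Cl)cc1)/[C:2](=[CH:9]/[B:3](C)Cl)[Cl:4]`. The step drawn here, read from left to right, is a haloboration of an alkyne, boron and the halogen adding to one side over four centres.

Read the drawing with me. C9 is the terminal alkyne carbon and carries one hydrogen. C2 is its neighbour and carries a quaternary carbon with two methyl groups and a chlorophenyl ring. B3 carries a methyl group and two chlorines, and one of those chlorines is Cl4. What has to change? C9-B3 forms, C2-Cl4 forms, and B3-Cl4 breaks. C9-C2 is drawn triple on the left and double on the right. So Cl4 moves from boron to carbon. How far has each bond come at the saddle point, which partner gives up charge, and what does the climb cost?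

A word on terms: by bond order is meant the Wiberg bond order in the IAO basis, by charge the IAO charge, at B3LYP-D3(BJ)/def2-SVP.

Go to the transition state. The optimised structure has lengths of 1.67 Å for C9-B3 and 2.53 Å for C2-Cl4 and 1.97 Å for B3-Cl4 at the transition state. For comparison, the reactant has B3-Cl4 measuring 1.77 Å at the reactant end of the path. How far has each bond come? C9-B3 has covered 67% of the way to its product bond order at the transition state; C2-Cl4 has covered 19% of the way to its product bond order; B3-Cl4 has covered 36% of the way to its product bond order. C9-B3 is further along than C2-Cl4 at the transition state. On average the three forming and breaking bonds stand at 41% of their change in bond order at the transition state, and the saddle point is central.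

Which partner gives electrons? Partner A has given up 0.37 e of charge at the transition state, and partner B has taken up 0.37 e of charge at the transition state. Look at the travelling atom: Cl4 shows a charge of -0.06 e on Cl4 at the reactant end of the path and a charge of -0.23 e on Cl4 at the transition state.

Now the energies. The level is ωB97M-V/def2-TZVP//B3LYP-D3(BJ)/def2-SVP in the gas phase, the energies are given in free energy (low modes after Grimme, 1 atm) and a barrier is counted from the separated molecules, unless something else is named. What does it cost to bend each partner into shape? The electronic distortion energy of partner A at B3LYP-D3(BJ)/def2-SVP in the gas phase, 18.6 kcal/mol, is smaller than that of partner B, 29.1 kcal/mol. Against those costs stands an electronic interaction energy of -40.8 kcal/mol between the two distorted partners at the transition state at B3LYP-D3(BJ)/def2-SVP in the gas phase. How high is the barrier, then? The calculation arrives at a 27.1 kcal/mol barrier at ωB97M-V/def2-TZVP//B3LYP-D3(BJ)/def2-SVP in the gas phase, in free energy (low modes after Grimme, 1 atm), above the separated molecules. And where does the step end? The computed balance of the two sides is a -0.1 kcal/mol reaction energy at ωB97M-V/def2-TZVP//B3LYP-D3(BJ)/def2-SVP in the gas phase, in free energy (low modes after Grimme, 1 atm), between the separate, relaxed molecules of the two sides.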